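Groups at the reacting atoms, straight from the drawing of `C/[N:4]=[NH+:1]\[C-:3](C)O.C[CH3:2]>>C[NH:4][NH:1][C:3](C)(O)[CH2:2]C`: C3 carries a methyl group and a hydroxyl group, N4 carries a methyl group, and C2 carries a methyl group and H2. A carbon-carbon bond forms, a hydrogen-nitrogen bond forms, a carbon-hydrogen bond breaks and a nitrogen-nitrogen double bond becomes a single bond: this pattern the step shares with the other members of its class, steps that start from two molecules, all from a public data set, all recomputed alike. For the class it counts which bonds change and which of them share an atom, nothing else in the molecules; no member has more than 9 non-hydrogen atoms. One molecule, `C/[N:4]=[NH+:1]\[C-:3](C)O`, is an open chain with N4 doubly bonded to N1. N1 also carries one hydrogen and is singly bonded to C3. It has two formal charges on neighbouring atoms, plus on N1 and minus on C3, and is neutral overall. C3 has three neighbours as drawn: N1, the oxygen and the methyl carbon. The other molecule, `C[CH3:2]`, is ethane, an uncharged saturated hydrocarbon. C2 is one of its two carbons and H2 one of its hydrogens. The new C3-C2 bond joins the two molecules. C2-H2 breaks, and N4-H2 forms. The product, `C[CH2:2][C:3](C)(O)[NH:1][NH:4]C`, carries no formal charges. In it C3 has an ethyl group as its fourth substituent, C2 is the methylene carbon of that ethyl group, and N4 bears the former H2 and is singly bonded to N1. Gas phase, electronic energies, barriers from the separated molecules; the geometries come from B3LYP-D3(BJ)/def2-SVP. This step's barrier reads 36.2 kcal/mol at B3LYP/def2-SVP and 30.0 kcal/mol at B3LYP-D3(BJ)/def2-SVP, a move by -6.2 kcal/mol. Over 44 steps of the class, computed alike, that change has a median of -5.6 kcal/mol; its middle eight tenths run from -6.8 kcal/mol to -4.4 kcal/mol: this step lies inside that span. The barrier at B3LYP-D3(BJ)/def2-SVP of a next step computed alike is estimated by its barrier at B3LYP/def2-SVP with the class's median added, give or take 1.2 kcal/mol: the sum lay that near in eight of ten or more of the steps counted. Left as it stands, this step's 36.2 kcal/mol at B3LYP/def2-SVP lies 6.2 kcal/mol from its barrier at B3LYP-D3(BJ)/def2-SVP; with the median added the sum reads 30.6 kcal/mol and misses by 0.6 kcal/mol: within the allowance. This step belongs to the 44 steps counted.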